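`C[Se@:9](=[O:2])[CH2:1]/[CH:8]=[CH:7]/c1cccc(C#N)c1`

Notes to self: one step, one saddle point, several levels.

Start with what is drawn. Se9 carries a methyl group, the oxygen O2 on a double bond, and the methylene carbon C1. C1 is joined to C8, C8 is double-bonded to C7, and C7 bears a benzene ring with a cyano group meta to that attachment. The reaction as drawn: `C[Se@:9](=[O:2])[CH2:1]/[CH:8]=[CH:7]/c1cccc(C#N)c1>>C[Se:9][O:2][C@H:7](c1cccc(C#N)c1)[CH:8]=[CH2:1]`. Reading the two sides against each other, C7-O2 forms and C1-Se9 breaks. Se9-O2 drops to a single bond, C7-C8 drops to a single bond, and C8-C1 rises to a double bond. Selenium keeps its methyl group and O2, and the benzene ring stays on C7. The step drawn here, read from left to right, is a [2,3]-sigmatropic rearrangement of an allylic sulfoxide or selenoxide (the Mislow-Evans type).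

The saddle point and the minima on both sides were optimised at B3LYP-D3(BJ)/def2-SVP in the gas phase, and every other level here is a single point on those geometries. At the saddle point the reacting atoms form a ring of five atoms. How high is the barrier to this step? How far does that number differ from level to level, and in which direction? What becomes of the reaction energy?

The convention for these notes: the setting, unless another is named: electronic energy, B3LYP-D3(BJ)/def2-SVP, the gas phase, with a barrier measured from the reactant at its lowest located minimum.

Shifts come first. I take the levels one functional after another, beginning with the two that share the reference's functional name and carry another basis set. For the first of these, with B3LYP-D3(BJ)/def2-SVP as the reference, B3LYP/6-31G(d)//B3LYP-D3(BJ)/def2-SVP gives a barrier, counted from the reactant at its lowest located minimum, that is 1.5 kcal/mol higher, in electronic energy in the gas phase (this shift includes the effect of dropping the dispersion correction). For the second, with B3LYP-D3(BJ)/def2-SVP as the reference, B3LYP-D3(BJ)/6-31G(d)//B3LYP-D3(BJ)/def2-SVP moves the barrier, counted from the reactant at its lowest located minimum, by no more than 0.2 kcal/mol, in electronic energy in the gas phase: the two values count as about the same. Now the other functional names. Next in line, with B3LYP-D3(BJ)/def2-SVP as the reference, M06-2X/def2-TZVP//B3LYP-D3(BJ)/def2-SVP gives a barrier, counted from the reactant at its lowest located minimum, that is 8.5 kcal/mol higher, in electronic energy in the gas phase. Then, with B3LYP-D3(BJ)/def2-SVP as the reference, PBE0-D3(BJ)/def2-SVP//B3LYP-D3(BJ)/def2-SVP gives a barrier, counted from the reactant at its lowest located minimum, that is 3.4 kcal/mol higher, in electronic energy in the gas phase. To close the round, with B3LYP-D3(BJ)/def2-SVP as the reference, ωB97X-D/def2-TZVP//B3LYP-D3(BJ)/def2-SVP gives a barrier, counted from the reactant at its lowest located minimum, that is 9.5 kcal/mol higher, in electronic energy in the gas phase.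

Now the heights themselves, in the same order, with the reference at the head.

The barrier in electronic energy above the reactant at its lowest located minimum in the gas phase, always with the saddle point and the minima on both sides as optimised at B3LYP-D3(BJ)/def2-SVP, comes to 8.2 kcal/mol at B3LYP-D3(BJ)/def2-SVP, 9.7 kcal/mol at B3LYP/6-31G(d), 8.4 kcal/mol at B3LYP-D3(BJ)/6-31G(d), 16.7 kcal/mol at M06-2X/def2-TZVP, 11.6 kcal/mol at PBE0-D3(BJ)/def2-SVP and 17.7 kcal/mol at ωB97X-D/def2-TZVP.

Last, the other end of the path, the product `C=C[C@H](O[Se]C)c1cccc(C#N)c1` set against the reactant `C[Se@](=O)C/C=C/c1cccc(C#N)c1`, starting again from the reference. The calculation there has a -13.9 kcal/mol reaction energy at B3LYP-D3(BJ)/def2-SVP in the gas phase, in electronic energy, between the reactant and the product, each at its lowest located minimum. The first single point in the order gives a -13.7 kcal/mol reaction energy at B3LYP/6-31G(d)//B3LYP-D3(BJ)/def2-SVP in the gas phase, in electronic energy, between the reactant and the product, each at its lowest located minimum. The second comes out with a -13.3 kcal/mol reaction energy at B3LYP-D3(BJ)/6-31G(d)//B3LYP-D3(BJ)/def2-SVP in the gas phase, in electronic energy, between the reactant and the product, each at its lowest located minimum. Next comes a -12.3 kcal/mol reaction energy at M06-2X/def2-TZVP//B3LYP-D3(BJ)/def2-SVP in the gas phase, in electronic energy, between the reactant and the product, each at its lowest located minimum. After that stands a -13.3 kcal/mol reaction energy at PBE0-D3(BJ)/def2-SVP//B3LYP-D3(BJ)/def2-SVP in the gas phase, in electronic energy, between the reactant and the product, each at its lowest located minimum. The round closes with a -9.1 kcal/mol reaction energy at ωB97X-D/def2-TZVP//B3LYP-D3(BJ)/def2-SVP in the gas phase, in electronic energy, between the reactant and the product, each at its lowest located minimum.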